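`O=[N+]([O-])c1ccc(-c2ccc(-[c:4]3[o:6][c:5](=O)[s:7][n:1]3)cc2)cc1`

Start with the ring, the way you would on a drawing. It has five atoms: C4, O6, C5, S7 and N1, in that order, with N1 closing back onto C4. C4 carries the one carbon substituent on the ring, a biphenyl group whose outer ring bears a nitro group at the para position. The neighbours of C4 in the ring are O6 and N1, and the bond from C4 to N1 is drawn double. C5 carries the carbonyl oxygen and sits between O6 and S7, so all three of its neighbours are heteroatoms. S7 sits between C5 and N1 and carries no group of its own.

The step as drawn is `O=[N+]([O-])c1ccc(-c2ccc(-[c:4]3[o:6][c:5](=O)[s:7][n:1]3)cc2)cc1>>O=[C:5]=[O:6].O=[N+]([O-])c1ccc(-c2ccc([C:4]#[N+:1][S-:7])cc2)cc1`. The step drawn here, read from left to right, is a loss of carbon dioxide from a 1,3,4-oxathiazol-2-one to a nitrile sulfide.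

Reading from left to right, two bonds break, C4-O6 and S7-C5. C5 leaves the ring with O6 and the carbonyl oxygen as carbon dioxide, and C5-O6 rises to a double bond. C4, N1 and S7 stay on the aryl group as a chain with a formal plus on N1 and a formal minus on S7, and C4-N1 is drawn triple there. The nitro group and both benzene rings are drawn the same on the two sides.

Three things are open: how high the climb is, where its top lies, and how the two breaking bonds share the work. Energies are given in electronic energy at B3LYP-D3(BJ)/def2-SVP in the gas phase, unless something else is named, and a barrier is counted from the minimum at the reactant end of the path. Throughout, by bond order is meant the Wiberg bond order in the IAO basis, by charge the IAO charge.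

The atoms to watch along the path are C4, O6, C5 and S7. On C4-O6 and S7-C5, at 2% of the stretch of the path in which the bonds change the electronic energy at B3LYP-D3(BJ)/def2-SVP in the gas phase is 6.0 kcal/mol above the minimum at the reactant end of the path, with C4-O6 at 1.45 Å (bond order 0.96), S7-C5 at 1.85 Å (0.97).

How high does the path go? The calculation finds a barrier in electronic energy above the minimum at the reactant end of the path at B3LYP-D3(BJ)/def2-SVP in the gas phase that comes to 34.3 kcal/mol, next to a barrier in electronic energy above the minimum at the reactant end of the path at ωB97M-V/def2-TZVP//B3LYP-D3(BJ)/def2-SVP in the gas phase that comes to 42.1 kcal/mol.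

Where on the path does the transition state lie? The transition state comes at 49% of the stretch of the path in which the bonds change, and judged by how far the bond changes have come, the transition state is late.

Do the two ring bonds break together or one after the other? Along the path C4-O6 changes before S7-C5. Bond by bond, C4-O6 reaches half of its change at 33% of the stretch of the path in which the bonds change, and S7-C5 reaches half of its change at 48% of that stretch. The path runs in one stage.

Which of the two has gone further at the transition state? At the transition state, C4-O6 is further along than S7-C5.

Again at C4-O6 and S7-C5, at 75% of the stretch of the path in which the bonds change the electronic energy at B3LYP-D3(BJ)/def2-SVP in the gas phase is 28.2 kcal/mol above the minimum at the reactant end of the path, with C4-O6 at 2.29 Å (bond order 0.07), S7-C5 at 2.46 Å (0.25).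

The point at 75% of that stretch is not the path's end: its energy stands 19.6 kcal/mol above the minimum at the product end of the path. The step carries an 8.6 kcal/mol reaction energy in electronic energy between the minima at the two ends of the path at B3LYP-D3(BJ)/def2-SVP in the gas phase. This step's reaction energy is better taken from ωB97M-V/def2-TZVP, which on the same geometries gives +17.8 kcal/mol.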